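`C[C:3](C)=[N+:5]=[N-:1].C/[CH:6]=[N:2]/C`

C3-C6 and N1-N2 are the bonds to be made in `C[C:3](C)=[N+:5]=[N-:1].C/[CH:6]=[N:2]/C>>C[C:3]1(C)[N:5]=[N:1][N:2](C)[C@@H:6]1C`; no bond is broken outright. As drawn, from left to right, this step is a 1,3-dipolar cycloaddition of a diazo compound to an imine.

What is the diazo compound? It is `C[C:3](C)=[N+:5]=[N-:1]`. Its C3 carries two methyl groups and no hydrogen, and it is drawn double-bonded to N5. N5 bears the formal positive charge and is double-bonded in turn to the terminal N1, which bears the formal negative charge.

What is the imine? It is `C/[CH:6]=[N:2]/C`. Its C6 carries one methyl group and one hydrogen and is drawn double-bonded to N2, and N2 carries one methyl group.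

Which atoms of the two molecules are joined? The carbon of the diazo compound, C3, is joined to the imine carbon, C6. The terminal nitrogen, N1, is joined to the imine nitrogen, N2. Carbon pairs with carbon and nitrogen with nitrogen.

What becomes of the multiple bonds as drawn? C3-N5 drops to a single bond. C6-N2 drops to a single bond as well. N5-N1 is drawn as a double bond on both sides of the arrow.

What is new in the product? It is `C[C:3]1(C)[N:5]=[N:1][N:2](C)[C@@H:6]1C`, a five-membered ring of C3, N5, N1, N2 and C6, closed by the new bonds C3-C6 and N1-N2. Every atom of both reactants stands in it, the formal charges are gone, and C6 is drawn as a stereocentre.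

Gas phase, electronic energies, barriers from the separated molecules; the geometries come from B3LYP-D3(BJ)/def2-SVP. At B3LYP-D3(BJ)/def2-SVP this step's barrier is 15.7 kcal/mol, at B3LYP-D3(BJ)/def2-TZVP 18.1 kcal/mol: a move by +2.4 kcal/mol. Eight of ten of the 54 steps of its class computed alike show a move between +2.3 kcal/mol and +4.9 kcal/mol, with a median of +3.3 kcal/mol: this step lies inside that span. The barrier at B3LYP-D3(BJ)/def2-SVP with the class's median added came within 1.6 kcal/mol of the barrier at B3LYP-D3(BJ)/def2-TZVP in eight of ten or more of these steps: allow for as much on a next step of the class. For this step the sum is 19.0 kcal/mol and the barrier at B3LYP-D3(BJ)/def2-TZVP 18.1 kcal/mol: 0.9 kcal/mol apart, within the allowance; with nothing added the two barriers lie 2.4 kcal/mol apart; this step is one of the 54 steps counted.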